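Look at `Fc1ccccc1[C:8]#[N+:4][O-:9].COC(=O)[C:1]#[C:7]C(F)(F)F>>COC(=O)[c:1]1[o:9][n:4][c:8](-c2ccccc2F)[c:7]1C(F)(F)F` and name the bonds to be made and broken by their labels: no bond breaks outright, while C8-C7 and O9-C1 are the two new bonds. As drawn, from left to right, this step is a 1,3-dipolar cycloaddition of a nitrile oxide to an alkyne.

What is each molecule? On the left stands the nitrile oxide `Fc1ccccc1[C:8]#[N+:4][O-:9]`. You can read a chain of three atoms there: C8 is triple-bonded to N4, and N4 is singly bonded to O9. N4 carries the formal positive charge and O9 the formal negative charge. C8 bears a benzene ring, and that ring has a fluorine on the carbon next to the one attached to C8.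

The partner is the alkyne `COC(=O)[C:1]#[C:7]C(F)(F)F`. What sits at its two ends? C1 bears a methyl ester group and C7 bears a trifluoromethyl group, and neither end carries a hydrogen. The two ends differ, so the drawing has to tell you which pairing is meant. It joins C8 to C7, the carbon with the trifluoromethyl group, and O9 to C1, the carbon with the ester group.

And what of C8-N4 and C7-C1? Each is a triple bond on the left, and each is a bond of a new ring on the right. The product `COC(=O)[c:1]1[o:9][n:4][c:8](-c2ccccc2F)[c:7]1C(F)(F)F` holds that five-membered ring of O9, N4, C8, C7 and C1, with the formal charges gone, and each of the three carbons keeps its group.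

Counted from the separated molecules: electronic energies, gas phase, geometries from B3LYP-D3(BJ)/def2-SVP throughout. 4.9 kcal/mol at B3LYP-D3(BJ)/def2-SVP, 9.0 kcal/mol at ωB97M-V/def2-TZVP: this step's barrier moves by +4.1 kcal/mol between the two. The class's own record, 111 steps computed alike: a median move of +4.4 kcal/mol, eight of ten from +3.4 kcal/mol to +6.1 kcal/mol: this step lies inside that span. Add the class's median to a barrier at B3LYP-D3(BJ)/def2-SVP: in eight of ten or more of these steps the sum lay within 1.7 kcal/mol of the barrier at ωB97M-V/def2-TZVP; on a next step of the class allow for as much. This step's own sum, 9.3 kcal/mol, misses its barrier at ωB97M-V/def2-TZVP by 0.3 kcal/mol: within the allowance; without the median added the miss is 4.1 kcal/mol; this step is one of the 111 steps counted.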